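Notes to self, so I can rebuild this one later. Start with what is drawn. The nitrone `C1CC1[N+:1](=[CH2:4])[O-:3]` has a cyclopropyl group on N1, and N1 also carries O3 and C4. N1 has a formal plus charge and O3 a formal minus charge. C4 is a bare methylene end, double-bonded to N1, with no substituent of its own. In the alkyne `CC[C:9]#[CH:5]`, C9 carries the ethyl group, C5 carries a hydrogen, and a triple bond joins them.

Two orientations are open, and each closes a five-membered ring. The substituted carbon at carbon path is `C1CC1[N+:1](=[CH2:4])[O-:3].CC[C:9]#[CH:5]>>CC[C:9]1=[CH:5][O:3][N:1](C2CC2)[CH2:4]1`: C4-C9 forms and O3-C5 forms, giving `CCC1=CON(C2CC2)C1`. The substituted carbon at oxygen path is `C1CC1[N+:1](=[CH2:4])[O-:3].CC[C:9]#[CH:5]>>CC[C:9]1=[CH:5][CH2:4][N:1](C2CC2)[O:3]1`: C4-C5 forms and O3-C9 forms, giving `CC[C:9]1=[CH:5][CH2:4][N:1](C2CC2)[O:3]1`. The same atoms react on both paths, and only the pairing differs. On each path, C4-N1 drops to a single bond. In both drawn products C9 and C5 are joined by a double bond, and the cyclopropyl group stays on N1. The ethyl-bearing C9 ends up beside C4 in one ring and beside O3 in the other.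

From these structures the forecaster reasoned that the filled orbital of the nitrone would pair with the empty orbital of the alkyne. It mistakenly expected the filled orbital to have its largest lobe on C4, when in a nitrone that lobe is on the oxygen. It held that the empty orbital should have its larger lobe on C5, because the ethyl group would push density toward C9, but this is probably the wrong way round, as an alkyl group usually pushes π density toward the terminal carbon, C5. The forecaster reasoned that matching these supposed lobes would pair C4 with C5 and leave O3 for C9. It argued that the ethyl group would sit beside the new carbon-carbon bond if C9 bonded to C4, and that bonding C9 to O3 would place it next to the small oxygen end. The forecaster judged that the substituted carbon at oxygen path would have the lower barrier. The forecaster thought that the unsubstituted C4 would temper that preference, and it guessed a value for the gap.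

Here the level is ωB97M-V/def2-TZVP//B3LYP-D3(BJ)/def2-SVP in the gas phase, energies are told in electronic energy and a barrier is measured from the separated molecules, save where something else is named. On the two barriers, the blind forecast that the substituted carbon at oxygen path would have the lower barrier holds: the barrier in electronic energy above the separated molecules at ωB97M-V/def2-TZVP//B3LYP-D3(BJ)/def2-SVP in the gas phase on the substituted carbon at carbon path, 16.0 kcal/mol, is higher than that on the substituted carbon at oxygen path, 13.4 kcal/mol. The blind forecast of 2.5 kcal/mol for the gap by which the substituted carbon at oxygen path would lie below the other, both barriers taken in electronic energy above the separated molecules at ωB97M-V/def2-TZVP//B3LYP-D3(BJ)/def2-SVP in the gas phase, came out 0.1 kcal/mol too small, which counts as a hit.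

Now the saddle points themselves. At each one the reacting atoms form a ring of five atoms. The optimised structure on the substituted carbon at carbon path has lengths of 2.14 Å for C4-C9 and 2.13 Å for O3-C5 at the transition state of the substituted carbon at carbon path. Its rival has lengths of 2.14 Å for C4-C5 and 2.19 Å for O3-C9 at the transition state of the substituted carbon at oxygen path. As for position along the path, the transition state is early in both paths.

Time for the verdict on the pair: the substituted carbon at oxygen path is favoured over the substituted carbon at carbon path, of the paths computed, and the barrier in electronic energy above the separated molecules at ωB97M-V/def2-TZVP//B3LYP-D3(BJ)/def2-SVP in the gas phase of the substituted carbon at oxygen path lies 2.6 kcal/mol below that of the substituted carbon at carbon path.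

What sets the two transition states apart? Charges are the next thing to look at, and bond orders are Wiberg bond orders in the IAO basis and charges are IAO charges, at B3LYP-D3(BJ)/def2-SVP. Take the methylene end: the charge on C4 at the transition state of the substituted carbon at carbon path, -0.19 e, and that at the transition state of the substituted carbon at oxygen path, -0.18 e, are about the same. At the oxygen end, the charge on O3 at the transition state of the substituted carbon at carbon path, -0.43 e, is more positive than that at the transition state of the substituted carbon at oxygen path, -0.46 e. The alkyne carbons carry a charge of -0.07 e on C9 at the transition state of the substituted carbon at carbon path and a charge of -0.18 e on C5. On the other route the same two atoms carry a charge of 0.03 e on C9 at the transition state of the substituted carbon at oxygen path and a charge of -0.28 e on C5.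

Moving on to the two rings as products, the reaction energy in electronic energy between the separate, relaxed molecules of the two sides at ωB97M-V/def2-TZVP//B3LYP-D3(BJ)/def2-SVP in the gas phase on the substituted carbon at oxygen path, -52.5 kcal/mol, is lower than that on the substituted carbon at carbon path, -48.9 kcal/mol. One final look at the barriers, this time from the geometry method: the barrier in electronic energy above the separated molecules at B3LYP-D3(BJ)/def2-SVP in the gas phase on the substituted carbon at oxygen path, 8.7 kcal/mol, is lower than that on the substituted carbon at carbon path, 11.1 kcal/mol.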